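The step as drawn is `C[O:5][C:1][CH2:3]c1cccc(F)c1>>C[O:5]/[CH:1]=[CH:3]/c1cccc(F)c1`. The step drawn here, read from left to right, is a 1,2-shift of hydrogen in a singlet carbene.

The left side of the drawing holds a carbon, C1, that is bonded to O5 and to C3 and to nothing else. O5 and its methyl group form the methoxy group on C1. C3, the neighbouring carbon, carries two hydrogens, one of them named H3, and an aromatic ring. That ring holds a fluorine atom meta to the point where it joins C3. On the right side, the former H3 stands on C1, C3 keeps its ring and one hydrogen, and O5 is still attached to C1. H3-C3 breaks and H3-C1 forms in this step, and C3-C1 rises to a double bond. O5-C1 is drawn single on both sides of the arrow. The ring with its fluorine atom and the methyl group on O5 are drawn alike on both sides.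

One hydrogen has to travel between two neighbouring carbons, and the drawing leaves open what the path looks like while it does. Energies and bond orders come in here. Unless something else is named, an energy here is an electronic energy at B3LYP-D3(BJ)/def2-SVP in the gas phase, and a barrier is counted from the minimum at the reactant end of the path. The charges are IAO charges and the bond orders are of Wiberg's kind, in the IAO basis.

Take H3 on its way from C3 to C1, with H3-C3 and H3-C1 in view. What lengths and bond orders do these two bonds have partway along the stretch in which they change? In the calculation, 53% into the stretch of the path in which the bonds change, the electronic energy at B3LYP-D3(BJ)/def2-SVP in the gas phase stands at 18.2 kcal/mol above the minimum at the reactant end of the path; H3-C1 is 1.34 Å long (bond order 0.40), H3-C3 is 1.30 Å long (0.50).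

Where does the transition state lie on this path? The transition state comes at 56% of the stretch of the path in which the bonds change.

How high is the barrier to that transition state? The computed answer is a barrier in electronic energy above the minimum at the reactant end of the path at B3LYP-D3(BJ)/def2-SVP in the gas phase that comes to 18.4 kcal/mol. Beside it stands a barrier in electronic energy above the minimum at the reactant end of the path at ωB97M-V/def2-TZVP//B3LYP-D3(BJ)/def2-SVP in the gas phase that comes to 20.2 kcal/mol.

Is this transition state early, central or late? Judged by how far the bond changes have come at the transition state, 49% on average (under 40% early, over 60% late), the transition state is central; the per cent of the stretch says where it lies on the way, which is another measure. The path runs in one stage.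

Turn once more to H3 and the two carbons C1 and C3. What do H3-C1 and H3-C3 come to beyond the transition state? The calculation finds that 75% into the stretch of the path in which the bonds change, the electronic energy at B3LYP-D3(BJ)/def2-SVP in the gas phase stands at 11.0 kcal/mol above the minimum at the reactant end of the path; H3-C1 is 1.21 Å long (bond order 0.71), H3-C3 is 1.52 Å long (0.20).

The point at 75% of that stretch is not the path's end: its energy stands 66.5 kcal/mol above the minimum at the product end of the path. The step as drawn has a reaction energy of -55.5 kcal/mol in electronic energy between the minima at the two ends of the path at B3LYP-D3(BJ)/def2-SVP in the gas phase.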